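The bonds to be made and broken can be read from the reaction as drawn, `CC[C@@H]1[C@@H](C)[C@H:5]2[CH:2]=[N:7][C@:6]1(C)[N:1]=[N:9]2>>CC[C@@H]1[C@@H](C)[CH:5]=[CH:2][N:7]=[C:6]1C.[N:9]#[N:1]`. Two bonds break, C6-N1 and N9-C5, and no new bond appears between atoms that were not already joined: every other change is a change of bond order. C6-N7 rises to a double bond. C5-C2 rises to a double bond. N1-N9 rises to a triple bond. C2-N7 drops to a single bond, so the double bond at C2 moves from the side of N7 to the side of C5.

The starting structure, `CC[C@@H]1[C@@H](C)[C@H:5]2[CH:2]=[N:7][C@:6]1(C)[N:1]=[N:9]2`, is a bicycle. C5 and C6 are its bridgeheads, and three bridges of two atoms each connect them: N1 and N9, C2 and N7, and a pair of saturated carbons. Any two bridges and the bridgeheads make a six-membered ring, so the skeleton holds three such rings. C6 bears a methyl group and is bonded to N1, N7 and the ethyl-bearing carbon. C5 bears a hydrogen and is bonded to N9, C2 and the methyl-bearing carbon.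

Removing the nitrogen bridge takes away N1 and N9 as a unit, and the two remaining bridges stay joined through C5 and C6 as one six-membered ring: C5, C2, N7, C6 and the two saturated carbons. That ring is `CC[C@H]1[C:6](C)=[N:7][CH:2]=[CH:5][C@@H]1C`, and the departing unit is `N#N`. The two double bonds of the ring flank C2-N7. Counted as drawn, the reactant holds two pi bonds and the products four, which balances the two sigma bonds that are lost. C5 and C6 are stereocentres in the reactant and cease to be so in the ring product, while the carbons bearing the ethyl and methyl groups remain stereocentres. How high is the barrier to this fragmentation?

No structure was relaxed in a solvent: each number there rests on single points at the gas-phase geometries and is set against the gas phase; energies are electronic, at B3LYP-D3(BJ)/def2-SVP, the barrier counted from the minimum at the reactant end of the path; 0.5 kcal/mol or less counts as about the same. The calculation finds a barrier of 7.6 kcal/mol in the gas phase for this step. The conductor-like model raises the barrier by 1.8 kcal/mol in acetonitrile and raises it by 1.0 kcal/mol in toluene. SMD raises the barrier by 2.2 kcal/mol in acetonitrile and raises it by 1.0 kcal/mol in toluene. Which of the two continuum models is used, the conductor-like one or SMD, moves the barrier by no more than 0.5 kcal/mol for either solvent. By charge is meant the IAO charge. The labelled atoms are, as drawn, the bridgeheads C5 and C6, the bridge atoms C2 and N7, and the bridge nitrogens N1 and N9: C6-N1 and N9-C5 break, C6-N7 and C5-C2 rise to double bonds, N1-N9 rises to a triple bond, and C2-N7 drops to a single bond. At the transition state the labelled atoms bear about as much charge, signs aside, as at the reactant end of the path. In every 100 steps computed alike whose labelled atoms bear about as much charge, signs aside, at the transition state, acetonitrile in the conductor-like model lowers the barrier in 51, raises it in 16 and leaves it about the same in 33: this step belongs to the 16 with the higher barrier; in SMD acetonitrile raises this step's barrier.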